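Look at the ring of six reacting atoms in `c1ccc([C:6]2=[CH:8][CH:5]=[CH:3]C2)cc1.N#C[C:7]#[CH:1]>>N#C[C:7]1=[CH:1][C@@:6]2(c3ccccc3)C[C@@H:3]1[CH:5]=[CH:8]2`: C3, C5, C8, C6, C1 and C7. Which of its bonds are new? Compare the two sides and you find that C3-C7 forms and C6-C1 forms, so two bonds join the partners. What happens to the rest of the ring? C3-C5 drops to a single bond, C8-C6 drops to a single bond, and C5-C8 rises to a double bond. The triple bond C7-C1 is drawn double on the product side. Now look at the groups. The phenyl group stands on C6, and the cyano group stands on C7. The methylene carbon between C3 and C6 carries no label, and in the product it bridges those two atoms.

The step drawn here, read from left to right, is a Diels-Alder reaction with an alkyne as the dienophile.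

So what is the barrier of this step? You will meet several numbers for one and the same saddle point, all of them correct. What kind of energy is it? Counted from where? At which level, and in which medium? Let's take those questions one at a time.

The level is ωB97M-V/def2-TZVP//B3LYP-D3(BJ)/def2-SVP in the gas phase, the energies are given in electronic energy and a barrier is counted from the separated molecules, unless something else is named. In the calculation, this saddle point carries a 15.0 kcal/mol barrier in electronic energy above the separated molecules at ωB97M-V/def2-TZVP//B3LYP-D3(BJ)/def2-SVP in the gas phase.

From where else can you count? Two partners can also meet and form a complex, and that complex is a starting point of its own. Start there and the computed saddle point carries a 19.7 kcal/mol barrier in electronic energy above the complex of the two partners at ωB97M-V/def2-TZVP//B3LYP-D3(BJ)/def2-SVP in the gas phase. Now turn to the level that supplied the geometries, where the calculation gives an 11.4 kcal/mol barrier in electronic energy above the separated molecules at B3LYP-D3(BJ)/def2-SVP in the gas phase. How far apart do the two starting points lie there? Counted from the complex of the two partners the barrier in electronic energy at B3LYP-D3(BJ)/def2-SVP in the gas phase is 5.9 kcal/mol higher than counted from the separated molecules. The depth of the complex is no sharp number here: in a double-zeta basis close partners borrow each other's basis functions, and that lowers both the complex and the transition state by a few kcal/mol against the separated molecules.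

Next, hold the structures still and change only the level. Level after level on the same structures (the saddle point and the minima on both sides, from B3LYP-D3(BJ)/def2-SVP), the barrier in electronic energy above the separated molecules in the gas phase reads 11.4 kcal/mol at B3LYP-D3(BJ)/def2-SVP, 10.0 kcal/mol at B3LYP-D3(BJ)/6-31G(d), 13.7 kcal/mol at B3LYP-D3(BJ)/def2-TZVP, 13.0 kcal/mol at M06-2X/6-31G(d) and 15.0 kcal/mol at ωB97M-V/def2-TZVP. What does each swap amount to? Set against B3LYP-D3(BJ)/def2-SVP, B3LYP-D3(BJ)/6-31G(d)//B3LYP-D3(BJ)/def2-SVP lowers the barrier, counted from the separated molecules, by 1.4 kcal/mol; both barriers are in electronic energy in the gas phase. Next, set against B3LYP-D3(BJ)/def2-SVP, B3LYP-D3(BJ)/def2-TZVP//B3LYP-D3(BJ)/def2-SVP raises the barrier, counted from the separated molecules, by 2.3 kcal/mol; both barriers are in electronic energy in the gas phase. And for a change of functional, set against B3LYP-D3(BJ)/def2-SVP, M06-2X/6-31G(d)//B3LYP-D3(BJ)/def2-SVP raises the barrier, counted from the separated molecules, by 1.6 kcal/mol; both barriers are in electronic energy in the gas phase.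

Last, the medium: how far does a continuum around the molecules move the barrier? Going from the gas phase to a conductor-like polarizable continuum model of acetonitrile at B3LYP-D3(BJ)/def2-SVP, in electronic energy, moves the barrier, counted from the separated molecules, by 0.1 kcal/mol: the two values count as about the same, and going from the gas phase to the SMD (solvation model based on density) continuum model of acetonitrile at B3LYP-D3(BJ)/def2-SVP, in electronic energy, moves the barrier, counted from the separated molecules, by 0.4 kcal/mol: the two values count as about the same. Now the other solvent: going from the gas phase to a conductor-like polarizable continuum model of toluene at B3LYP-D3(BJ)/def2-SVP, in electronic energy, moves the barrier, counted from the separated molecules, by 0.1 kcal/mol: the two values count as about the same, and going from the gas phase to the SMD (solvation model based on density) continuum model of toluene at B3LYP-D3(BJ)/def2-SVP, in electronic energy, moves the barrier, counted from the separated molecules, by 0.8 kcal/mol: the two values count as about the same.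

Where does the step lead you, then? It ends at `N#CC1=C[C@]2(c3ccccc3)C=C[C@H]1C2`. The step has a reaction energy of -27.3 kcal/mol in electronic energy between the minima at the two ends of the path at B3LYP-D3(BJ)/def2-SVP in the gas phase. The calculation also gives a reaction energy of -33.0 kcal/mol in electronic energy between the minima at the two ends of the path at ωB97M-V/def2-TZVP//B3LYP-D3(BJ)/def2-SVP in the gas phase.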